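Which bonds have to be made and broken in `CC(C)(C)OC[C:1](C)=[O+:4][BH3-:6]>>CC(C)(C)OC[C@H:1](C)[O:4][BH2:6]`? The step drawn here, read from left to right, is a hydride shift from boron to carbon in the Lewis adduct of a borane and a carbonyl compound. You make H6-C1 and you break B6-H6, and H6 passes from B6 to C1. What do you have on the left? The oxygen of a ketone, O4, is bonded to a boron, B6, that bears three hydrogens, H6 among them. The drawing puts a formal positive charge on O4 and a formal negative charge on B6. And C1? It is the carbonyl carbon, double-bonded to O4, and it carries a methyl group and a methylene group; that methylene is bonded to an ether oxygen, which bears a tert-butyl group. Now the right side. C1-O4 drops to a single bond. C1 has four different substituents, namely the former H6, the methyl group, the methylene group and O4, and the drawing gives it one definite configuration. O4 links C1 to B6, which now bears two hydrogens, and neither O4 nor B6 carries a formal charge. A barrier is counted from the reactant at its lowest located minimum; no structure was relaxed in a solvent model: each such model acts on the gas-phase geometries as they are; all barriers rest on electronic energies from B3LYP-D3(BJ)/def2-SVP. In the gas phase this step's barrier is 17.7 kcal/mol; in a conductor-like polarizable continuum model of toluene it is 18.7 kcal/mol; the shift with the change of medium is +1.0 kcal/mol. Taking the 257 counted steps of the class together, the median shift of the barrier is +1.5 kcal/mol; eight of ten lie between +1.1 kcal/mol and +1.9 kcal/mol; this step is one of the counted; it lies below that span. When a further step of the class is taken up, to get the barrier in the conductor-like model of toluene, add 1.5 kcal/mol to the one in the gas phase, the margin being 0.4 kcal/mol (so far does the span reach from its median); what the margin covers is the shift's spread among the counted steps, not a model's error. Worked through for this step, 17.7 kcal/mol plus 1.5 kcal/mol equals 19.2 kcal/mol; the calculation in the conductor-like model of toluene gives 18.7 kcal/mol, a distance of 0.5 kcal/mol, outside the margin; without the 1.5 kcal/mol of the rule the gap is 1.0 kcal/mol.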